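`CCC[C:7]#[N+:5][N-:4]C.N#CC[N:8]=[CH2:3]`

Notes on this one. The ring to keep in view holds five atoms, C7, N5, N4, C3 and N8, and the step as drawn is `CCC[C:7]#[N+:5][N-:4]C.N#CC[N:8]=[CH2:3]>>CCC[C:7]1=[N:5][N:4](C)[CH2:3][N:8]1CC#N`. As drawn, from left to right, this step is a 1,3-dipolar cycloaddition of a nitrile imine to an imine. Partner A is `CCC[C:7]#[N+:5][N-:4]C`, which bears N4, N5 and C7, and partner B is `[CH2:3]=[N:8]CC#N`, which bears C3 and N8.

Reading the drawing: two bonds form, C7-N8 and N4-C3, and nothing breaks. N8-C3 drops to a single bond. C7-N5 is drawn triple on the left and double on the right. On the left, N5 carries the formal plus and N4 the formal minus; on the right, both are neutral. Now the groups. C7 carries a propyl group, N4 a methyl group and N8 a cyanomethyl group, and C3 is a methylene end.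

Open questions for later me. Which partner gives electrons to the other? How long are the two new bonds at the saddle point, and how far has each come? Where between the two ends does that point lie? How high is it, and where does the step end?

Electrons come up for discussion straight away, with the frontier orbitals. The gap from the HOMO of partner A to the LUMO of partner B at B3LYP-D3(BJ)/def2-SVP, 4.5 eV, is smaller than the gap from the HOMO of partner B to the LUMO of partner A at B3LYP-D3(BJ)/def2-SVP, 7.6 eV. The bond orders are of Wiberg's kind, in the IAO basis and the charges are IAO charges, at B3LYP-D3(BJ)/def2-SVP. Charge flow at the saddle point: partner A has given up 0.15 e of charge at the transition state.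

Now the geometry. The optimised saddle point has a single imaginary frequency of 292i cm-1 and 2.33 Å for C7-N8 and 2.11 Å for N4-C3 at the transition state. The closed ring has C7-N8 at 1.41 Å at the product end of the path and N4-C3 at 1.46 Å.

How far have the new bonds come? The computed values are a C7-N8 bond order of 0.22 at the transition state and an N4-C3 bond order of 0.34. The other three ring bonds show a C7-N5 bond order of 2.17, an N8-C3 bond order of 1.63 and an N5-N4 bond order of 1.31. As progress, C7-N8 stands at 20% of its change in bond order, and N4-C3 stands at 31% of its change in bond order. The two forming bonds have made 25% of their change in bond order on average, and the calculation has a synchronicity of 0.78 at the transition state.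

Where on the path does that put us? This is an early transition state, and the path runs in one stage.

Now the height. Unless something else is named, barriers are counted from the complex of the two partners and given in free energy (low modes after Grimme, 1 atm), in the gas phase, at ωB97M-V/def2-TZVP//B3LYP-D3(BJ)/def2-SVP. The calculation gives an 11.2 kcal/mol barrier at ωB97M-V/def2-TZVP//B3LYP-D3(BJ)/def2-SVP in the gas phase, in free energy (low modes after Grimme, 1 atm), above the complex of the two partners. For the step as a whole, the computed figure is a reaction energy of -51.3 kcal/mol at ωB97M-V/def2-TZVP//B3LYP-D3(BJ)/def2-SVP in the gas phase, in free energy (low modes after Grimme, 1 atm), between the minima at the two ends of the path.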